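`C=C/[CH:2]=[N+:9](/C)[O-:5].FC(F)(F)[C:8]#[N:1]`

Five atoms make up the ring I care about here: C2, N9 and O5 from one partner, C8 and N1 from the other. On the page the reaction is `C=C/[CH:2]=[N+:9](/C)[O-:5].FC(F)(F)[C:8]#[N:1]>>C=C[C@@H:2]1[N:9](C)[O:5][C:8](C(F)(F)F)=[N:1]1`. As drawn, from left to right, this step is a 1,3-dipolar cycloaddition of a nitrone to a nitrile.

On the left, C2 carries a vinyl group and a double bond to N9. N9 bears a methyl group and a positive charge, and O5 on it bears the negative charge. The other partner has a trifluoromethyl group on C8, which is triply bonded to N1. On the right, C2-N1 and O5-C8 are new bonds, and these close the ring. C2-N9 drops to a single bond, and N1-C8 stands as a double bond in the product.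

Before I plan anything around this step, I want one number, and I want to know what it means. How high is the climb? From which starting point is it counted? And how far does it move when the method changes?

The terms of the count come first: unless something else is named, an energy here is an electronic energy at ωB97M-V/def2-TZVP on geometries from B3LYP-D3(BJ)/def2-SVP in the gas phase, and a barrier is counted from the separated molecules. On those terms the calculation gives a barrier of 6.7 kcal/mol in electronic energy above the separated molecules at ωB97M-V/def2-TZVP//B3LYP-D3(BJ)/def2-SVP in the gas phase.

Two partners offer two starting points, the molecules apart or the complex they form on meeting. Starting from that complex, the same saddle point has a barrier of 14.2 kcal/mol in electronic energy above the complex of the two partners at ωB97M-V/def2-TZVP//B3LYP-D3(BJ)/def2-SVP in the gas phase. The distance between the two zeros can also be read at the level that supplied the geometries. Counted from the complex of the two partners the barrier in electronic energy at B3LYP-D3(BJ)/def2-SVP in the gas phase is 9.4 kcal/mol higher than counted from the separated molecules. Keep basis-set superposition in mind: with a double-zeta basis, partners that sit close use each other's basis functions, so the complex and the saddle point both come out a few kcal/mol too low relative to the separated molecules.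

Next I keep every geometry as it is and change only the way the energy is worked out. The barrier in electronic energy above the separated molecules in the gas phase, always with the saddle point and the minima on both sides as optimised at B3LYP-D3(BJ)/def2-SVP, comes to 5.5 kcal/mol at B3LYP-D3(BJ)/def2-SVP, 5.1 kcal/mol at B3LYP-D3(BJ)/6-31G(d), 6.1 kcal/mol at M06-2X/6-311+G(d,p), 3.4 kcal/mol at PBE0-D3(BJ)/def2-SVP and 6.7 kcal/mol at ωB97M-V/def2-TZVP. Each of these can be held against the level that supplied the geometries. For a new basis set on the same method, in electronic energy in the gas phase, the change from B3LYP-D3(BJ)/def2-SVP to B3LYP-D3(BJ)/6-31G(d)//B3LYP-D3(BJ)/def2-SVP moves the barrier, counted from the separated molecules, by 0.4 kcal/mol, which counts as about the same. For a new method and a new basis set, in electronic energy in the gas phase, the change from B3LYP-D3(BJ)/def2-SVP to M06-2X/6-311+G(d,p)//B3LYP-D3(BJ)/def2-SVP moves the barrier, counted from the separated molecules, by 0.6 kcal/mol, which counts as about the same. For a new method on the same basis set, in electronic energy in the gas phase, the change from B3LYP-D3(BJ)/def2-SVP to PBE0-D3(BJ)/def2-SVP//B3LYP-D3(BJ)/def2-SVP lowers the barrier, counted from the separated molecules, by 2.1 kcal/mol.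

That leaves the product end of the step. The step shows a -21.4 kcal/mol reaction energy in electronic energy between the minima at the two ends of the path at ωB97M-V/def2-TZVP//B3LYP-D3(BJ)/def2-SVP in the gas phase. The calculation also gives a -14.9 kcal/mol reaction energy in electronic energy between the minima at the two ends of the path at B3LYP-D3(BJ)/def2-SVP in the gas phase.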